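The 3-pyridyl member, `Cl[B:7](Cl)[CH2:2]/[CH:8]=[CH:3]/c1cccnc1>>Cl[B:7](Cl)[C@H:3](c1cccnc1)[CH:8]=[CH2:2]`, and the cyanomethyl member, `N#CC/[CH:3]=[CH:8]/[CH2:2][B:7](Cl)Cl>>N#CC[C@H:3]([CH:8]=[CH2:2])[B:7](Cl)Cl`.

The pair shown is made of two reactions of a single class: each time, from left to right as drawn, a 1,3-borotropic shift of an allylboron compound.

One change between the two structures: the group on C3 is a 3-pyridyl ring in the 3-pyridyl member and a cyanomethyl group in the cyanomethyl member. Left-hand side, both members: an open chain in which boron B7, carrying two chlorines, is bonded to the methylene carbon C2; C2 is singly bonded to C8, and C8 is double-bonded to C3. Right-hand side, both members: B7 is bonded to C3, and C8 and C2 make a terminal vinyl group with C2 as its methylene end. C3 carries B7, a hydrogen, C8 and the group, and is a stereocentre as drawn. Bond changes, the same for both: the B7-C3 bond forms and the B7-C2 bond breaks; C2-C8 rises to a double bond, and C8-C3 drops to a single bond. On both sides the group is bonded directly to C3, an atom whose bonds change. In the 3-pyridyl member a ring carbon makes that attachment, with the ring nitrogen two ring bonds away from it. In the cyanomethyl member a methylene carbon makes it, and the cyano group is bonded to that methylene.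

Which member has the lower, that is the more negative, reaction energy is said only for differences above 1.0 kcal/mol; the four reaction energies are computed at B3LYP-D3(BJ)/def2-SVP for the gas phase; a reaction energy is, for both members, the difference between the reactant and the product, each at its lowest located minimum, left-hand side subtracted from right-hand side; neither kind of energy has structures of its own: structures and harmonic frequencies are those of B3LYP-D3(BJ)/def2-SVP; free energy is meant at 298.15 K, with each molecule as an ideal gas at 1 atm.

Taken in electronic energy, the reaction energy is 6.2 kcal/mol in the 3-pyridyl member's case and 1.7 kcal/mol in the cyanomethyl member's; the two differ by 4.5 kcal/mol, with the cyanomethyl member the lower.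

The reaction energies in free energy are 6.5 kcal/mol (the 3-pyridyl member) and 2.8 kcal/mol (the cyanomethyl member); the cyanomethyl member's reaction energy is the lower of the two, by 3.7 kcal/mol.

The difference, the cyanomethyl member's reaction energy less the 3-pyridyl member's, is itself a reaction energy: that of a formal exchange, the cyanomethyl member's reaction run forwards and the 3-pyridyl member's run backwards.

On going from electronic energy to free energy the reaction energy of the 3-pyridyl member shifts by +0.3 kcal/mol, the one of the cyanomethyl member by +1.1 kcal/mol; with its sign, the difference is -4.5 kcal/mol before and -3.7 kcal/mol after the change, 0.8 kcal/mol apart.

The count for this class covers 128 pairs built from 93 reactions: signs aside, the median is 0.7 kcal/mol for a reaction energy's shift and 1.3 kcal/mol for a difference's change, and 2.0 kcal/mol bounds the change in eight pairs out of ten; 103 pairs can be ranked in electronic energy, and in free energy the ranking is unchanged in 96, reversed in none and lost, as too close, in 7; the pairs counted for the class include this pair.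

If a pair is a new one of this class, no correction is applied: the difference in electronic energy is taken over in free energy, and eight times out of ten that misses by 2.0 kcal/mol or less; of the 103 ranked pairs the ranking survives in 96; here the difference is no steadier than a single reaction energy, whose median shift is 0.7 kcal/mol against 1.3 kcal/mol; the accuracy of the harmonic treatment is not what these counts test.

Carried over unchanged, this pair's difference would be off by 0.8 kcal/mol, within the 2.0 kcal/mol allowed; and the cyanomethyl member keeps the lower reaction energy from electronic energy to free energy.

How often such an estimate holds was counted on some computed cases of the class; for further cases it may hold less often.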